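`C[Si:7](C)(C)[CH2:9][C:1](C1CC1)=[O:8]`

What has to happen here, bond by bond? Si7-O8 forms and Si7-C9 breaks. That is the whole list of bonds made and broken; beside them, C9-C1 rises to a double bond and C1-O8 drops to a single bond.

The starting molecule is `C[Si:7](C)(C)[CH2:9][C:1](C1CC1)=[O:8]`. Its silicon atom Si7 carries three methyl groups and the methylene carbon C9. C9 is bonded to the carbonyl carbon C1, and C1 bears the oxygen O8 and a cyclopropyl ring of three carbon atoms. The product is `C[Si:7](C)(C)[O:8][C:1](C1CC1)=[CH2:9]`. There Si7 keeps its three methyl groups but sits on O8, and C9 has become a terminal methylene end. The silyl group has moved from carbon to oxygen across C1, and the cyclopropyl ring is drawn the same on both sides.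

A drawing says what changes; it is silent on how. Three things are open. Where on the path does the transition state lie? How do the silicon-oxygen and silicon-carbon bonds stand relative to each other there? How high is the climb?

None of these can be asked until the yardsticks are fixed. For the bonds, the bond orders are of Wiberg's kind, in the IAO basis and the charges are IAO charges. For the energies, unless something else is named, an energy here is an electronic energy at B3LYP-D3(BJ)/def2-SVP in the gas phase, and a barrier is counted from the minimum at the reactant end of the path.

Now walk the path from the reactant end. The thing to look at is Si7, and how it stands to its two partners, O8 and C9. In the calculation, 25% into the stretch of the path in which the bonds change, the electronic energy at B3LYP-D3(BJ)/def2-SVP in the gas phase stands at 23.5 kcal/mol above the minimum at the reactant end of the path; Si7-O8 is 2.22 Å long (bond order 0.18), Si7-C9 is 2.03 Å long (0.71).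

With that point in hand, the next thing to know is the shape of the whole change. What the computed bond orders show is that along the path the bonds change in one stage.

Where, then, is the top? On the computed path the transition state comes at 54% of the stretch of the path in which the bonds change. Is that position nearer one end, if bond change is the measure? Here judged by how far the bond changes have come, the transition state is central.

The question of the two bonds at silicon comes next, and it must be put at the saddle point itself, where both bond orders can be compared with their end values. By that comparison, Si7-C9 and Si7-O8 are about equally far along at the transition state.

How high is the top? The path's own answer is a barrier of 34.1 kcal/mol in electronic energy above the minimum at the reactant end of the path at B3LYP-D3(BJ)/def2-SVP in the gas phase. A sceptic asks whether one method alone is to be trusted with this number. A second energy on the same geometries yields a barrier of 30.7 kcal/mol in electronic energy above the minimum at the reactant end of the path at ωB97M-V/def2-TZVP//B3LYP-D3(BJ)/def2-SVP in the gas phase.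

What remains is the product end. The things to look at are again the two distances from Si7, and what energy the molecule has at the close of the stretch. At that end, 99% into the stretch of the path in which the bonds change, the electronic energy at B3LYP-D3(BJ)/def2-SVP in the gas phase stands at 14.0 kcal/mol above the minimum at the reactant end of the path; Si7-O8 is 1.76 Å long (bond order 0.69), Si7-C9 is 2.80 Å long (0.03).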